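What sits on the reacting atoms? The drawing settles that much: `O=C(Nc1ccc(Cl)cc1)[C@@H]1[C@H]2C=C[C@H](O2)[CH:2]1.N#C[CH:4]=[CH2:6]>>N#C[CH:4][CH2:6][C@H:2]1[C@@H]2C=C[C@@H](O2)[C@H]1C(=O)Nc1ccc(Cl)cc1`. C2 is a ring carbon of the oxygen-bridged bicycle, it bears one hydrogen, and one of its ring neighbours carries the amide group. C6 is the unsubstituted methylene end of the alkene, and C4 beside it carries the cyano group.

What has to change? One bond has to form, C2-C6, and C6-C4 falls to a single bond. In the product as drawn, the unpaired electron sits on C4.

In kind, the step is an addition of a carbon radical to an alkene that carries an acceptor group.

What can be argued from the structures alone, with no calculation? The forecaster reasoned that the alkyl radical was fairly nucleophilic and that the cyano group lowered the alkene's acceptor orbital, so polar effects should help. The forecaster judged the step clearly exothermic, so it pictured an early transition state with a long forming bond. The forecaster argued that the free energy barrier should also include the loss of a weak attraction between the partners and a cost for tightening their modes.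

Those are arguments, and each needs a number to test it. How far apart are the two reacting carbons at the transition state? The computed structure shows a C2-C6 separation of 2.33 Å at the saddle. As to that distance, the forecast of 2.32 Å for C2-C6 proved 0.01 Å too short.

What of the alkene bond? The computation returns C6-C4 of length 1.33 Å at the reactant end of the path, against C6-C4 at 1.35 Å in the transition structure and C6-C4 at 1.49 Å at the path's product end. The new bond appears as C2-C6 at 1.54 Å in the path's last minimum.

How high is the climb? Counting starts at the complex of the two partners, with gas-phase free energy (low modes treated after Grimme, at 298 K and 1 atm). The coordinates and energies were produced by OrbMol v2 (a neural network potential). The computed answer is a 9.3 kcal/mol barrier. The blind forecast of 7.0 kcal/mol for the barrier was 2.3 kcal/mol too low. One conformer and arrangement of the partners was followed, and a lower one may exist.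

And where does the step finish? It closes with a reaction energy that comes to -21.9 kcal/mol between the minima at either end. The potential mimics ωB97M-V in def2-TZVPD.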